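Question: for the cleavage of `C[C:3]1(O)[CH2:1][C:6](=O)[C:9]1(C)C` into `CC(C)=C(C)O` and `C=C=O`, state what each of the other levels of theory does to the barrier found at the level of the geometry.

The bonds change in a ring made of C3, C1, C6 and C9, and at the saddle point these reacting atoms form a ring of four atoms. With labels the reactant is `C[C:3]1(O)[CH2:1][C:6](=O)[C:9]1(C)C`. C3 carries a methyl group and the hydroxyl group, C1 is the methylene carbon, C6 is the carbonyl carbon, and C9 carries two methyl groups. Two bonds of this ring are cut: C3-C1 breaks, and C9-C6 breaks. The other two ring bonds stay and change their order: C3-C9 rises to a double bond, and C1-C6 rises to a double bond. The first pair of atoms ends up in `C[C:3](O)=[C:9](C)C`, the second in `O=[C:6]=[CH2:1]`. Thus one molecule becomes two in the same step.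

The saddle point and the minima on both sides were optimised at B3LYP-D3(BJ)/def2-SVP in the gas phase; every other level enters as a single point on those structures. How high is the barrier at the level of the geometry? What does each of the two other levels do to it, and by how much?

The convention comes before any number: what follows is electronic energy at B3LYP-D3(BJ)/def2-SVP in the gas phase wherever nothing else is named, with each barrier counted from the minimum at the reactant end of the path.

The shifts are taken in turn, beginning with one other level: set against B3LYP-D3(BJ)/def2-SVP, M06-2X/def2-TZVP//B3LYP-D3(BJ)/def2-SVP raises the barrier, counted from the minimum at the reactant end of the path, by 4.9 kcal/mol, both in electronic energy in the gas phase. For the remaining level, set against B3LYP-D3(BJ)/def2-SVP, ωB97M-V/def2-TZVP//B3LYP-D3(BJ)/def2-SVP raises the barrier, counted from the minimum at the reactant end of the path, by 6.7 kcal/mol, both in electronic energy in the gas phase.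

Now the barriers themselves, in the same order of levels. At the geometry's own level the cleavage has a barrier in electronic energy above the minimum at the reactant end of the path at B3LYP-D3(BJ)/def2-SVP in the gas phase that comes to 36.1 kcal/mol. The single points on the same structures then yield a barrier in electronic energy above the minimum at the reactant end of the path at M06-2X/def2-TZVP//B3LYP-D3(BJ)/def2-SVP in the gas phase that comes to 41.0 kcal/mol. The third value is a barrier in electronic energy above the minimum at the reactant end of the path at ωB97M-V/def2-TZVP//B3LYP-D3(BJ)/def2-SVP in the gas phase that comes to 42.8 kcal/mol.

The reaction energies are given in the same sequence. Between the ring compound and the two fragments the calculation finds a reaction energy in electronic energy between the minima at the two ends of the path at B3LYP-D3(BJ)/def2-SVP in the gas phase that comes to 16.4 kcal/mol. Next comes a reaction energy in electronic energy between the minima at the two ends of the path at M06-2X/def2-TZVP//B3LYP-D3(BJ)/def2-SVP in the gas phase that comes to 17.2 kcal/mol. The series closes with a reaction energy in electronic energy between the minima at the two ends of the path at ωB97M-V/def2-TZVP//B3LYP-D3(BJ)/def2-SVP in the gas phase that comes to 20.1 kcal/mol.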